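`N#CC[C:8]([CH2:6][O:3][CH:2]=[CH2:9])=[CH2:1]`

Let us start with the bonds. C9-C1 forms, and O3-C6 breaks. Around them, C2-O3 rises to a double bond, C6-C8 rises to a double bond, C9-C2 drops to a single bond, and C8-C1 drops to a single bond. We draw the reactant `N#CC[C:8]([CH2:6][O:3][CH:2]=[CH2:9])=[CH2:1]` on the left and the product `N#CC[C:8](=[CH2:6])[CH2:1][CH2:9][CH:2]=[O:3]` on the right. The vinyl ether end and the allyl end belong to one molecule, and the reacting atoms form a ring of six atoms at the transition state, a chair. The cyanomethyl group hangs on C8 and keeps its own bonds throughout.

Now the questions. How high is the saddle point above the reactant? Does that height depend on the kind of energy we quote? And from which minimum do we count?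

We need a convention to begin with: what follows is electronic energy at ωB97M-V/def2-TZVP on geometries from B3LYP-D3(BJ)/def2-SVP in the gas phase wherever nothing else is named, with each barrier counted from the reactant at its lowest located minimum. With that settled, the calculation finds a 33.2 kcal/mol barrier in electronic energy above the reactant at its lowest located minimum at ωB97M-V/def2-TZVP//B3LYP-D3(BJ)/def2-SVP in the gas phase.

Next we walk through the kinds of energy, one at a time. For the vibrational ground state, going from electronic energy to electronic energy with zero-point energy at B3LYP-D3(BJ)/def2-SVP in the gas phase lowers the barrier, counted from the reactant at its lowest located minimum, by 1.4 kcal/mol. The number we then write on the board is a 31.8 kcal/mol barrier in electronic energy with zero-point energy above the reactant at its lowest located minimum at ωB97M-V/def2-TZVP//B3LYP-D3(BJ)/def2-SVP in the gas phase. Moving on to thermal terms, going from electronic energy to enthalpy at B3LYP-D3(BJ)/def2-SVP in the gas phase lowers the barrier, counted from the reactant at its lowest located minimum, by 1.8 kcal/mol. After that, going from electronic energy to free energy (harmonic, 1 atm) at B3LYP-D3(BJ)/def2-SVP in the gas phase moves the barrier, counted from the reactant at its lowest located minimum, by 0.4 kcal/mol, which counts as about the same.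

What about the soft vibrations of this open chain? With them handled differently, going from electronic energy to free energy (low modes after Grimme, 1 atm) at B3LYP-D3(BJ)/def2-SVP in the gas phase moves the barrier, counted from the reactant at its lowest located minimum, by 0.7 kcal/mol, which counts as about the same, and the saddle point stands at a 32.5 kcal/mol barrier in free energy (low modes after Grimme, 1 atm) above the reactant at its lowest located minimum at ωB97M-V/def2-TZVP//B3LYP-D3(BJ)/def2-SVP in the gas phase.

A word on the standard state: for a dissolved species it is a fixed reference concentration, one mole per litre, in place of the reference pressure used for a gas. At that concentration the computed value is a 32.5 kcal/mol barrier in free energy (low modes after Grimme, 1 M) above the reactant at its lowest located minimum at ωB97M-V/def2-TZVP//B3LYP-D3(BJ)/def2-SVP in the gas phase.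

Now the starting point of the count. Following the path back from the saddle point, we land in a minimum of its own, which is another place to put the zero. Counted from there, we get a 31.9 kcal/mol barrier in electronic energy above the minimum at the reactant end of the path at ωB97M-V/def2-TZVP//B3LYP-D3(BJ)/def2-SVP in the gas phase.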